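Two bonds have to be made in `COC(=O)[C:8](C(=O)OC)=[S+:2][O-:7].C[C:6]#[C:9]Br>>COC(=O)[C:8]1(C(=O)OC)[S:2][O:7][C:6](C)=[C:9]1Br`: C8-C9 and O7-C6. None has to be broken outright. C8-S2 drops to a single bond, and C9-C6 is drawn triple on the left and double on the right. C8 carries the two ester groups and is joined to S2, which bears O7; along the alkyne, C6 carries the methyl group and C9 the bromine. The chain of C8, S2 and O7 thus closes onto C9 and C6. The formal charges on S2 and O7 on the left are gone on the right.

The step drawn here, read from left to right, is a 1,3-dipolar cycloaddition of a sulfine (a thiocarbonyl oxide) to an alkyne.

Where do the structures of this step come from? The saddle point and the minima on both sides were optimised at B3LYP-D3(BJ)/def2-SVP, in the gas phase. At the saddle point the reacting atoms form a ring of five atoms. Every other level below is a single point on those same structures.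

Two questions stay open. How far does the barrier of this step depend on the level used for the energy? And what does each level give for the reaction energy? What follows is electronic energy at B3LYP-D3(BJ)/def2-SVP in the gas phase, with each barrier counted from the separated molecules, wherever nothing else is named.

What happens to the barrier when the functional of the geometry stays and only the basis set is exchanged? With B3LYP-D3(BJ)/def2-SVP as the reference, B3LYP-D3(BJ)/6-31G(d)//B3LYP-D3(BJ)/def2-SVP moves the barrier, counted from the separated molecules, by no more than 0.3 kcal/mol, in electronic energy in the gas phase: the two values count as about the same.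

And with another functional on that same basis set? With B3LYP-D3(BJ)/def2-SVP as the reference, M06-2X/6-31G(d)//B3LYP-D3(BJ)/def2-SVP gives a barrier, counted from the separated molecules, that is 4.2 kcal/mol higher, in electronic energy in the gas phase.

What about the basis set of the geometry's own level, with its functional exchanged? Two levels answer this. With B3LYP-D3(BJ)/def2-SVP as the reference, PBE0-D3(BJ)/def2-SVP//B3LYP-D3(BJ)/def2-SVP moves the barrier, counted from the separated molecules, by no more than 0.5 kcal/mol, in electronic energy in the gas phase: the two values count as about the same. The second of them is a further functional on that basis set. With B3LYP-D3(BJ)/def2-SVP as the reference, ωB97X-D/def2-SVP//B3LYP-D3(BJ)/def2-SVP gives a barrier, counted from the separated molecules, that is 6.8 kcal/mol higher, in electronic energy in the gas phase.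

With the shifts told, what are the barriers themselves? One set of structures, the saddle point and the minima on both sides as optimised at B3LYP-D3(BJ)/def2-SVP, gives a barrier in electronic energy above the separated molecules in the gas phase of 12.0 kcal/mol at B3LYP-D3(BJ)/def2-SVP, 11.7 kcal/mol at B3LYP-D3(BJ)/6-31G(d), 16.2 kcal/mol at M06-2X/6-31G(d), 12.5 kcal/mol at PBE0-D3(BJ)/def2-SVP and 18.8 kcal/mol at ωB97X-D/def2-SVP.

The step ends at the product minimum, and the energy of that end is the remaining question. The levels come in the same order. The level of the geometry yields a reaction energy that comes to -67.8 kcal/mol in electronic energy between the separate, relaxed molecules of the two sides at B3LYP-D3(BJ)/def2-SVP in the gas phase. Exchanging the basis set yields a reaction energy that comes to -66.4 kcal/mol in electronic energy between the separate, relaxed molecules of the two sides at B3LYP-D3(BJ)/6-31G(d)//B3LYP-D3(BJ)/def2-SVP in the gas phase. The other functional on that basis set yields a reaction energy that comes to -72.4 kcal/mol in electronic energy between the separate, relaxed molecules of the two sides at M06-2X/6-31G(d)//B3LYP-D3(BJ)/def2-SVP in the gas phase. Back on the basis set of the geometry stands a reaction energy that comes to -74.6 kcal/mol in electronic energy between the separate, relaxed molecules of the two sides at PBE0-D3(BJ)/def2-SVP//B3LYP-D3(BJ)/def2-SVP in the gas phase. Last comes a reaction energy that comes to -71.3 kcal/mol in electronic energy between the separate, relaxed molecules of the two sides at ωB97X-D/def2-SVP//B3LYP-D3(BJ)/def2-SVP in the gas phase. Outside that comparison, for steps much like this one the more reliable ωB97M-V/def2-TZVP puts the reaction energy about 14 kcal/mol higher than ωB97X-D/def2-SVP does, which would make it about -57 kcal/mol for this step. ωB97M-V/def2-TZVP also gives this step a barrier of 23.1 kcal/mol.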